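`N#Cc1cccc(/[CH:7]=[CH:1]\[O:9][CH2:6][C:2]#[CH:3])c1`

Six atoms make up the ring in which the bonds change: C7, C1, O9, C6, C2 and C3. Here is the step as drawn: `N#Cc1cccc(/[CH:7]=[CH:1]\[O:9][CH2:6][C:2]#[CH:3])c1>>N#Cc1cccc([C@@H:7]([CH:3]=[C:2]=[CH2:6])[CH:1]=[O:9])c1`. The step drawn here, read from left to right, is a propargyl Claisen-type [3,3]-sigmatropic rearrangement to an allene.

Read the left side as a chain. C7 carries the aryl ring with its cyano group and is double-bonded to C1. C1 is joined to O9, O9 to the methylene carbon C6, C6 to C2, and C2 is triple-bonded to C3, the alkyne end with its one hydrogen. C7 and C3 are the two ends of that chain, and on the left side they are unconnected. On the right side they are bonded: C7 holds the aryl ring, a hydrogen, the aldehyde carbon C1 and C3 of the allene. One bond forms, C7-C3, and one breaks, O9-C6. The rest is a shift of double bonds along the chain. C1-O9 rises to a double bond. C7-C1 drops to a single bond. C6-C2 rises to a double bond, and C2-C3, triple on the left, is double on the right. C6 ends as the methylene end of the allene, and O9 as the aldehyde oxygen.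

The drawing names the bonds and leaves open when each one moves, where the top of the climb sits and how high it is. For the numbers, energies are given in electronic energy at B3LYP-D3(BJ)/def2-SVP in the gas phase, unless something else is named, and a barrier is counted from the minimum at the reactant end of the path. For the bonds, the bond orders are of Wiberg's kind, in the IAO basis. The path runs in one stage.

Do the two drawn bonds change together or one after the other? Along the path O9-C6 changes before C7-C3. In the calculation, O9-C6 is half changed at 35% of the stretch of the path in which the bonds change, and C7-C3 is half changed at 56% of that stretch.

Where does the transition state lie along that stretch? The transition state comes at 37% of that stretch. Judged by how far the bond changes have come, the transition state is early. The atoms to look at there are C7 and C3 across the new bond, and O9 and C6 across the old one. 37% into the stretch of the path in which the bonds change, the electronic energy at B3LYP-D3(BJ)/def2-SVP in the gas phase stands at 28.0 kcal/mol above the minimum at the reactant end of the path; C7-C3 is 2.35 Å long (bond order 0.26), O9-C6 is 1.92 Å long (0.43). Which of the two bonds has come further at that point? At the transition state, C7-C3 is less advanced than O9-C6.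

How high is the climb? The climb comes to a 28.0 kcal/mol barrier in electronic energy above the minimum at the reactant end of the path at B3LYP-D3(BJ)/def2-SVP in the gas phase. Beside it stands a 33.6 kcal/mol barrier in electronic energy above the minimum at the reactant end of the path at ωB97M-V/def2-TZVP//B3LYP-D3(BJ)/def2-SVP in the gas phase.

Look again at C7-C3 and O9-C6 on the product side of the top. 96% into the stretch of the path in which the bonds change, the electronic energy at B3LYP-D3(BJ)/def2-SVP in the gas phase stands at 2.6 kcal/mol below the minimum at the reactant end of the path; C7-C3 is 1.60 Å long (bond order 0.89), O9-C6 is 2.45 Å long (0.03). At 96% of that stretch the path is not yet at its end: the energy there lies 15.7 kcal/mol above the minimum at the product end of the path. The step has a -18.3 kcal/mol reaction energy in electronic energy between the minima at the two ends of the path at B3LYP-D3(BJ)/def2-SVP in the gas phase.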